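Read the groups off the drawing: `C[C:8](N)([C:9](=O)O)[C:1](C)(C)[OH:3]>>C[C:8](N)([OH:3])[C:1](C)(C)[C:9](=O)O`. The class of this step gathers steps that start from one molecule, drawn from two public data sets and recomputed alike, in each of which, as here, a carbon-carbon bond forms, a carbon-oxygen bond forms, a carbon-carbon bond breaks and a carbon-oxygen bond breaks. In the steps of one class the same bonds change and the same ones share an atom; the members have at most 10 non-hydrogen atoms.

The starting molecule is an amino acid with a tertiary alcohol on the neighbouring carbon. C8 is the alpha carbon of the acid: it bears a methyl group, an amino group and the acid carbon C9, and its fourth bond goes to C1. C1 bears two methyl groups and the alcohol oxygen O3, and its fourth bond goes back to C8. Neither C8 nor C1 carries a hydrogen. C9 has a doubly bonded oxygen and a hydroxyl oxygen of its own, and these two are separate from O3, which is the oxygen that moves.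

The acid group and the alcohol hydroxyl stand on neighbouring carbons, and in this step they trade places. C8-C9 breaks, which takes the acid group off the carbon with the amino group. C1-O3 breaks, which takes the hydroxyl group off the carbon with the two methyl groups. C1-C9 forms and C8-O3 forms in the same step. At the saddle point, C1, C8, C9 and O3 form a ring of four atoms. What is new in the product is that C8 now holds an amino group and a hydroxyl group on one carbon, beside its methyl group, while C1 now holds the acid group beside its two methyl groups.

Both barriers are electronic energies in the gas phase, counted from the minimum at the reactant end of the path, on geometries from B3LYP-D3(BJ)/def2-SVP. This step's barrier is 91.0 kcal/mol at B3LYP/def2-SVP and 90.7 kcal/mol at B3LYP-D3(BJ)/def2-SVP: it moves by -0.3 kcal/mol. Eight of ten of the 95 steps of its class computed alike show a move between -1.2 kcal/mol and 0.0 kcal/mol, with a median of -0.6 kcal/mol: this step lies inside that span. An estimate for a next step of the class computed alike: its barrier at B3LYP/def2-SVP and the class's median on top, 0.6 kcal/mol either way, for the barrier at B3LYP-D3(BJ)/def2-SVP; eight of ten or more of the counted steps bear that out. Left as it stands, this step's 91.0 kcal/mol at B3LYP/def2-SVP lies 0.3 kcal/mol from its barrier at B3LYP-D3(BJ)/def2-SVP; adding the median gives 90.4 kcal/mol and leaves 0.3 kcal/mol: within the allowance. This step belongs to the 95 steps counted.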